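`C/[C:3]([CH3:4])=[CH:5]/[C:1](C)=[N:2]/c1ccc(F)cc1`

C3 carries two methyl groups, and one of them is C4 with H4 on it. C3 is doubly bonded to C5, which bears one hydrogen and links C3 to C1. C1 carries a methyl group and a double bond to N2, and N2 carries a para-fluorophenyl ring. Drawn with its labels, the step is `C/[C:3]([CH3:4])=[CH:5]/[C:1](C)=[N:2]/c1ccc(F)cc1>>C[C:3](=[CH2:4])/[CH:5]=[C:1](/C)[NH:2]c1ccc(F)cc1`.

Which bonds have to change? H4 leaves C4 for N2: H4-N2 forms and H4-C4 breaks. C4-C3 rises to a double bond and C5-C1 rises to a double bond, while C3-C5 drops to a single bond and C1-N2 drops to a single bond. As drawn, from left to right, this step is a [1,5] sigmatropic shift of hydrogen from a methyl group, cis to the imine carbon and facing the lone pair of nitrogen, to the nitrogen of a 1-azadiene, giving a dienamine.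

What would one expect from these structures? The forecaster reasoned that H4 would move through one cyclic transition state with no intermediate, and that the path should therefore run in one stage. It reasoned that the lost imine double bond would be offset by the conjugation of the new diene with nitrogen and the aryl ring. Nearly balanced energies should place the transition state near the middle of the path. The two bonds to H4 should then change together, with the hydrogen roughly midway. The forecaster thought that sharing H4 between two distant atoms would raise the barrier, and it expected the nitrogen to trim it somewhat.

Now the path, from the reactant end to the product end. Unless something else is named, barriers are counted from the minimum at the reactant end of the path and given in electronic energy, in the gas phase, at B3LYP-D3(BJ)/def2-SVP. The bond orders are of Wiberg's kind, in the IAO basis. The bonds to look at are H4-N2 and H4-C4: the point at 7% of the stretch of the path in which the bonds change has an electronic energy at B3LYP-D3(BJ)/def2-SVP in the gas phase of 10.2 kcal/mol above the minimum at the reactant end of the path, with 1.87 Å for H4-N2 (bond order 0.06), 1.10 Å for H4-C4 (0.87).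

Where does the transition state lie? The transition state lies at 43% of the stretch of the path in which the bonds change. The blind forecast that the transition state would be central holds: the two forming and breaking bonds have made 52% of their change in bond order at the transition state, on average: by that measure (under 40% early, over 60% late) it is central; where it lies on the way, in per cent of the stretch, is another measure.

Do H4-C4 and H4-N2 change together or one after the other? H4-C4 has made half of its change by 41% of the stretch of the path in which the bonds change, and H4-N2 has made half of its change by 43% of that stretch. For the sequence, the blind forecast that the two bonds would change together along the path is left without a verdict here.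

How high is that transition state? The calculation arrives at a barrier that comes to 28.7 kcal/mol above the minimum at the reactant end of the path, in electronic energy at ωB97M-V/def2-TZVP//B3LYP-D3(BJ)/def2-SVP in the gas phase. Beside it stands a barrier that comes to 24.9 kcal/mol above the minimum at the reactant end of the path, in electronic energy at B3LYP-D3(BJ)/def2-SVP in the gas phase. The blind forecast of 33.0 kcal/mol for the barrier in electronic energy above the minimum at the reactant end of the path at B3LYP-D3(BJ)/def2-SVP in the gas phase was 8.1 kcal/mol too high.

How many stages does the path run through? The blind forecast that the path would run in one stage holds: the path has a single stage.

Again the bonds to look at are H4-N2 and H4-C4: the point at 98% of the stretch of the path in which the bonds change has an electronic energy at B3LYP-D3(BJ)/def2-SVP in the gas phase of 10.4 kcal/mol above the minimum at the reactant end of the path, with 1.02 Å for H4-N2 (bond order 0.82), 1.92 Å for H4-C4 (0.06). From the point at 98% of that stretch the energy has 6.5 kcal/mol yet to fall to the minimum at the product end of the path. Overall the step comes with a 3.9 kcal/mol reaction energy between the minima at the two ends of the path, in electronic energy at B3LYP-D3(BJ)/def2-SVP in the gas phase. At this level the step is somewhat more uphill than the forecaster's guess of nearly balanced energies.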